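`[Au+:6]<-1(<-[C:5](c2c3CCC[C@@H]4[C@@H]5[C@@](CC[C@@H]4c3cc(c2[OH:4])[O:3]CC)(C)[C@H](CC5)O)#[C:2]1C)<-[P:1](C(C)(C)C)(C(C)(C)C)C`

Next to Au6 sit P1 with its alkyl groups and the alkyne C5-C2, whose C5 carries the aryl ring and whose C2 carries a methyl group. On that ring, the carbon beside the alkyne carries the hydroxyl group O4-H4, and the following ring carbon carries the ethoxy group through O3.

`[Au+:6]<-1(<-[C:5](c2c3CCC[C@@H]4[C@@H]5[C@@](CC[C@@H]4c3cc(c2[OH:4])[O:3]CC)(C)[C@H](CC5)O)#[C:2]1C)<-[P:1](C(C)(C)C)(C(C)(C)C)C>>[Au:6](<-[P:1](C(C)(C)C)(C(C)(C)C)C)[c:5]1[c:2](C)[oH+:4]c2c([O:3]CC)cc3c(c21)CCC[C@@H]1[C@H]2CC[C@H](O)[C@@]2(C)CC[C@@H]13`

Arrows in the drawing mark ligand atoms that lend electrons to the metal, and neighbouring carbons with arrows are held side-on as one unit. This is a single step of the cycle, from a complex treated as already formed. The ligands on Au6 at the start include di-tert-butylmethylphosphine. The step is the attack of an ortho heteroatom on an aryl alkyne bound to gold. By the drawing, C2-O4 forms, and Au6-C2 breaks. O4 still holds H4 at the end, and the new fused ring is a furan carrying Au6 on C5 and the methyl group on C2. A neural network potential named OrbMol v2 provided the structures and energies. The whole bears one positive charge, and the counterion was left out.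

The forecaster saw the structures, the type of step, the method and a remark on the start, and no number. The forecaster judged the electron-rich phosphine a strong donor that left the metal a fairly mild acid and the side-on alkyne only moderately activated, and it reasoned that the phosphine's bulk cost little directly. It expected attack at C2, where the methyl group can stabilise positive charge, with the metal slipping toward C5. It rated O4 a weak nucleophile, its lone pair shared with the ring, and it supposed that a hydrogen bond from H4 to O3 steadied the start and had to be distorted on the way to the new bond. It also counted the strong bend the linear alkyne needed for the endo closure and the positive charge left on a protonated oxygen with no base to take H4, and it settled on a moderate barrier. It weighed the new sigma bonds and the heteroaromatic ring against the costly oxonium centre, eased by the vinyl gold and a stronger hydrogen bond from H4 to O3, and it placed the net change near thermoneutral, slightly uphill. It pictured a slightly late saddle, with the metal sliding onto C5.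

OrbMol v2 imitates ωB97M-V/def2-TZVPD; a small network trained at this level on like steps corrected the electronic energies. The electronic energies hold no zero-point energy. The scale is gas-phase electronic energy, from the first minimum. The climb comes to a barrier of 21.2 kcal/mol. The path began from one initial conformer. The guess for the barrier, 15.0 kcal/mol, turned out 6.2 kcal/mol too low. The step ends 19.3 kcal/mol above its start. On the end minus the start the forecaster gave 2.0 kcal/mol, which is 17.3 kcal/mol too low. Counting zero-point energy, less than one kcal/mol is left of the reverse barrier. In one direction, forward or back, the barrier lies near the method's error.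

Now the forming bond. C2-O4 moves from 1.83 Å in the transition state to 1.55 Å in the product form. The guess for C2-O4 at the saddle, 1.90 Å, lay 0.07 Å too long. Then the bond that goes. In the reactant form Au6-C2 is 2.29 Å, at the saddle point 2.86 Å, in the product form 2.98 Å. The guess for Au6-C2 at the saddle point, 2.58 Å, ended up 0.28 Å too short. Where does the metal end up? Au6-C5 is 2.30 Å in the reactant form, 2.10 Å at the transition state and 2.08 Å in the product form. The angle Au6-C5-C2 reads 113° at the transition state, against 74° in the reactant form and 120° in the product form. The angle P1-Au6-C5 is 177° both at the saddle point and in the product form. C5-C2 is 1.22 Å in the reactant form, 1.29 Å in the transition structure and 1.32 Å in the product form. H4···O3 passes from 2.1 Å through 2.5 Å at the saddle to 2.6 Å. By this distance, the guess of a stronger hydrogen bond in the product form did not hold.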